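`[C-:2]#[O+:8].C#C[C:5](=C)[OH:7]>>C#C[C:5](=C)[C:2](=[O:8])[OH:7]` is the first reaction, and `C[CH3:11].O=[N+]([O-])[C:6](O)=[O:3]>>C[CH2:11][C:6](O)([N+](=O)[O-])[OH:3]` is the second reaction.

Which barrier stands the higher, that of carbon monoxide inserting into the carbon-oxygen bond of an enol that carries an ethynyl group, or that of ethane adding across the carbon-oxygen double bond of a nitro-bearing acid, and how close do the two lie once free energy is the measure?

The first reaction opens with carbon monoxide. Its carbon, C2, is drawn triply bonded to O8, with a negative formal charge on C2 and a positive one on O8. Its partner is an enol: C5 carries the hydroxyl group through O7, a methylene end through a double bond, and an ethynyl group through a single bond. The hydrogens of the enol sit on the ethynyl end, on the methylene end and on O7.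

Two bonds form and one breaks. C2-C5 forms and C2-O7 forms, while C5-O7 breaks, so the hydroxyl group leaves C5 and reappears on C2. C2-O8 is drawn triple in carbon monoxide and double in the product. At the saddle point three of the four named atoms form a ring, and a bond that changes lies outside it. The product is a carboxylic acid: C2 bears O8 as its carbonyl oxygen and O7 as its hydroxyl oxygen, and C5 keeps its methylene end and its ethynyl group. The formal charges of carbon monoxide are gone. Every hydrogen stays on the atom that held it in the enol.

The second reaction opens with ethane, two carbons joined by a single bond, with hydrogens on both. C11 is one of these carbons, and H11 is one of the hydrogens on it. Its partner is a carboxylic acid with a nitro group on the acid carbon: C6 carries O3 through a double bond, a hydroxyl group and the nitro group, whose nitrogen bears a positive formal charge and whose single-bonded oxygen bears a negative one.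

Here too two bonds form and one breaks. C11-C6 forms and H11-O3 forms, while C11-H11 breaks, so the ethane adds across the carbonyl group of the acid, its carbon part on C6 and its hydrogen on O3. C6-O3 drops to a single bond. The reacting atoms form a ring of four atoms at the saddle point. The product has a chain of three carbons ending in C6, and C6 now bears an ethyl group, two hydroxyl groups and the nitro group. The methyl carbon of ethane and the nitro group take no part in the bonds that change.

Side by side, the drawings share some features. Each reaction builds a new carbon-carbon bond to a carbon that bears oxygen, and each product carries a hydroxyl group on that carbon. In each, a multiple bond from that carbon to oxygen is drawn one order down in the product. The drawings also part. The bond that breaks in the first reaction joins carbon to oxygen, and the bond that breaks in the second reaction joins carbon to hydrogen. Ethane holds carbon and hydrogen alone, and the acid beside it brings nitrogen. The double and triple bonds between the carbons of the enol stand unchanged in the product.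

Insertion beside addition, carbon monoxide beside ethane: one or more of the bonds that form or break in the second reaction end at a hydrogen atom, in the first reaction none does; both start from two molecules and end as one; the two are paired because their electronic barriers lie within 5.0 kcal/mol, their heavy atoms within three, they share no molecule and are not of one class.

All barriers here stand at ωB97M-V/def2-TZVP on geometries from B3LYP-D3(BJ)/def2-SVP in the gas phase; each barrier is counted from the separated molecules. Temperature 298.15 K; zero-point and thermal terms from a frequency calculation at B3LYP-D3(BJ)/def2-SVP.

The first reaction's barrier in kcal/mol: electronic energy 72.7; with zero-point energy 72.2; enthalpy 71.5; free energy (harmonic, 1 atm) 82.3; free energy (low modes after Grimme, 1 M) 80.4.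

For the second reaction, in kcal/mol: 73.8 in electronic energy, 71.4 with zero-point energy, 70.9 as an enthalpy, 81.8 as a free energy (harmonic, 1 atm), 80.3 as a free energy (low modes after Grimme, 1 M).

Moving the standard state from 1 atm to 1 M lowers both free-energy barriers by 1.9 kcal/mol at 298.15 K (RT ln 24.46): in each reaction two molecules become one saddle point. The low modes' treatment after Grimme moves the first reaction's barrier by 0.0 and the second's by +0.4 kcal/mol in the last step, apart from the standard state.

In electronic energy the second reaction's barrier is the higher by 1.1 kcal/mol; in free energy (low modes after Grimme, 1 M) the two lie within 1.0 kcal/mol of each other: the gap has closed to within that mark. Step by step, the first reaction's barrier less the second's changes by +1.9 with zero-point energy, by -0.2 on the way to enthalpy, by -0.1 on the way to free energy and by -0.4 kcal/mol in the last step: together +1.2 kcal/mol, from -1.1 kcal/mol in electronic energy to +0.1 kcal/mol in free energy (low modes after Grimme, 1 M); a plus raises the first reaction's barrier against the second's. Of the four steps zero-point energy moves the gap most; among pairs of this kind (a hydrogen at the changing bonds in one reaction alone; both from two molecules to one) chosen as this one is, computed alike, in which one step leads at all, it is that step in 57 of every 100. With zero-point energy the second reaction's barrier changes by -2.4 and the first reaction's by -0.5 kcal/mol: the lower step is the second reaction's.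

In the second reaction, C11-H11 sits in the ethane, between C11 and the hydrogen that the drawing carries across to O3.

Before anything changes the first reaction has four bonds to hydrogen as drawn, the second seven. Above 2,500 cm-1 the first reaction has four modes in the two separate molecules and four at the saddle point, the second seven and six; in both the first count equals the number of bonds to hydrogen atoms; in the second reaction one bond to hydrogen breaks, C11-H11, and one such mode is missing at the saddle point; in the first reaction none breaks and none is missing. The first reaction's zero-point step has -0.2 from the modes above 2,500 cm-1 and -0.3 kcal/mol from all other modes together, the second's -4.5 and +2.1 kcal/mol: the part of the modes above 2,500 cm-1 is the lower in the second reaction.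

In this pair, as in 67 of 100 of its kind, the lower zero-point step is that of the reaction with a hydrogen among the atoms whose bonds form or break; here every pair of the kind is counted, whichever step leads, and only the two zero-point steps are compared. The modes above 2,500 cm-1 are the stretches of the bonds to hydrogen; in the second reaction the hydrogen whose bond breaks has no such stretch at the saddle point, and that stretch's zero-point energy comes off the barrier; of the gap of 4.3 kcal/mol that the modes above 2,500 cm-1 put between the two zero-point steps, all other modes together close 2.4 kcal/mol again.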